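`[H]/N=C(/C)[NH:3][O:7][CH:9]=C`

Notes to self on a vinyl shift from oxygen to nitrogen. Two bonds change here: N3-C9 forms and C9-O7 breaks. Which other reactions change the same two bonds, and what do their barriers say about this one? I come back to that once the case itself is clear.

The reactant is `[H]/N=C(/C)[NH:3][O:7][CH:9]=C`. N3 carries a hydrogen and the amidine carbon, and it is bonded to O7. O7 in turn holds C9, the inner carbon of a vinyl group. The product is `[H]/N=C(/C)[N@@H+:3]([O-:7])[CH:9]=C`. Here C9 sits on N3, the bond between N3 and O7 is still drawn, N3 has a formal positive charge and O7 a formal negative one. So the vinyl carbon moves from O7 to its neighbour N3, and nothing else in the drawing is touched. The reacting atoms N3, O7 and C9 form a ring of three atoms at the transition state.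

How high is the climb for such a shift? On conventions, what follows is electronic energy at ωB97M-V/def2-TZVP on geometries from B3LYP-D3(BJ)/def2-SVP in the gas phase wherever nothing else is named, with each barrier counted from the minimum at the reactant end of the path. For this reaction the calculation finds a barrier of 56.1 kcal/mol in electronic energy above the minimum at the reactant end of the path at ωB97M-V/def2-TZVP//B3LYP-D3(BJ)/def2-SVP in the gas phase. The product side comes with a reaction energy of 25.3 kcal/mol in electronic energy between the minima at the two ends of the path at ωB97M-V/def2-TZVP//B3LYP-D3(BJ)/def2-SVP in the gas phase. As for where the saddle point lies on the path, this is a late transition state.

Now the opening question: what is the class, and how was it counted?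

The members of the class share this much: N3-C9 forms, and C9-O7 breaks, from one reactant molecule, in the RGD1 data set, computed anew at B3LYP-D3(BJ)/def2-SVP. Nothing else is shared by rule. The numbers of the class are counted over the 32 reactions of this class from the RGD1 data set that we have computed anew, each with a path of our own that joins its two ends.

The anchor is a median barrier of the class of 52.5 kcal/mol in electronic energy above the minimum at the reactant end of the path. Toward the top of the spread stands a 90th-percentile barrier of the class of 74.7 kcal/mol. The reaction energies of the class have their own midpoint, a median reaction energy of the class of 21.4 kcal/mol in electronic energy.

What does the card say for my reaction when it is kept out of the count? Here the class card's estimate of 52.5 kcal/mol for the barrier in electronic energy above the minimum at the reactant end of the path at ωB97M-V/def2-TZVP//B3LYP-D3(BJ)/def2-SVP in the gas phase, made without this reaction, came out 3.6 kcal/mol too low. How good is this kind of estimate over the counted reactions? The test yields a mean absolute error of 7.2 kcal/mol for the card's own estimate of the barrier in electronic energy (the median of the other members), each member left out in turn. Also worth writing down: for 28% of the members the left-out estimate lies within two kcal/mol of the calculated barrier.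

Lengths next. For the forming bond the card has a median N3-C9 length of 1.66 Å at the transition states of the class, and further out a 90th-percentile N3-C9 length of 1.98 Å. How close does the card come for the two bonds of this saddle point? The optimised saddle point itself has 1.58 Å for N3-C9 and 1.67 Å for C9-O7 at the transition state. For the forming bond, the class card's estimate of 1.71 Å for N3-C9 at the transition state, made without this reaction, came out 0.13 Å too long. For the breaking bond, the class card's estimate of 1.80 Å for C9-O7 at the transition state, made without this reaction, came out 0.13 Å too long.

Which of the two changes has come further at that point? One definition is needed: by bond order is meant the Wiberg bond order in the IAO basis, at B3LYP-D3(BJ)/def2-SVP. By that yardstick, at the transition state, C9-O7 is less advanced than N3-C9.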